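How high is the pass that a silicon atom carrying two chlorines must cross to push in between another silicon and its hydrogen? Start, as always, from the drawing: `Cl[Si:1]Cl.Brc1ccc([SiH3:9])cc1>>Cl[SiH:1](Cl)[SiH2:9]c1ccc(Br)cc1`. As drawn, from left to right, this step is an insertion of a silylene into the Si-H bond of a hydrosilane. Partner A is `Cl[Si:1]Cl`, which bears Si1, and partner B is `[SiH3:9]c1ccc(Br)cc1`, which bears H9 and Si9.

Now read the structures with me. What has to change? Si1-Si9 forms, Si1-H9 forms, and Si9-H9 breaks. That makes two bonds gained and one lost, and all three touch H9 or the silicon atoms. What sits on the reacting atoms? Si1 has two chlorines as its two neighbours, and the product gives it four neighbours. Si9 carries a benzene ring and two further hydrogens besides H9, and it stays at four neighbours, with Si1 in the place of H9. The bromine stands on the ring carbon opposite the silicon, away from the bonds that change.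

That leaves you with some open questions. Where does H9 stand at the saddle point? How far have the bonds come there? Which partner gives electrons? Does the path stop at any intermediate?

Take the geometry. The optimised saddle point has Si1-Si9 at 2.43 Å and Si1-H9 at 1.71 Å and Si9-H9 at 1.73 Å at the transition state. Set those lengths against the ends of the path, where you find Si9-H9 at 1.53 Å at the reactant end of the path, then Si1-Si9 at 2.34 Å at the product end of the path and Si1-H9 at 1.49 Å. And H9, between its two silicons? Si1-H9 at the transition state, 1.71 Å, and Si9-H9, 1.73 Å, are about the same. The motion across the saddle point comes as a single imaginary frequency of 433i cm-1, and of the stretching of the three forming and breaking bonds in the imaginary mode, Si9-H9 makes up 52%.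

How far along are the bonds? A word on terms: by bond order is meant the Wiberg bond order in the IAO basis, by charge the IAO charge, at B3LYP-D3(BJ)/def2-SVP. In the calculation, the three forming and breaking bonds have made 58% of their change in bond order on average at the transition state. Where does this point lie between the two ends? The saddle point is central. And the electrons? Partner B has given up 0.13 e of charge at the transition state, and partner A has taken up 0.13 e of charge at the transition state. What about an intermediate? The path has a single stage.

So how high is the pass? For the energies, the level is ωB97X-D/def2-TZVP//B3LYP-D3(BJ)/def2-SVP in the gas phase, the energies are given in electronic energy and a barrier is counted from the complex of the two partners, unless something else is named. The climb comes out as an 18.8 kcal/mol barrier above the complex of the two partners, in electronic energy at ωB97X-D/def2-TZVP//B3LYP-D3(BJ)/def2-SVP in the gas phase. And where does the step end, once you are over the top? The calculation closes the path with a reaction energy of -32.5 kcal/mol between the minima at the two ends of the path, in electronic energy at ωB97X-D/def2-TZVP//B3LYP-D3(BJ)/def2-SVP in the gas phase.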